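`C[C:5](=O)[CH:6](C)C.[H]/N=[CH:8]\N`

The ring of atoms in which the bonds change has four members at the saddle point: C5, C6, H8 and C8. As drawn, the reaction is `C[C:5](=O)[CH:6](C)C.[H]/N=[CH:8]\N>>C[CH2:6]C.[H]/N=[C:8](\N)[C:5](C)=O`. The steps of one class all share one pattern of changing bonds between the same elements; in this step a carbon-carbon bond forms, a carbon-hydrogen bond forms, a carbon-carbon bond breaks and a carbon-hydrogen bond breaks; the members are steps that start from two molecules, taken from a public data set and computed anew. The sorting looks at the changing bonds and at which of them share an atom, at nothing beyond in the molecules; the members hold up to 10 non-hydrogen atoms.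

The ketone `C[C:5](=O)[CH:6](C)C` has C5 as its carbonyl carbon, which carries the oxygen by a double bond, a methyl group and C6. C6 is the branching carbon of an isopropyl group: it bears one hydrogen and two methyl groups. The partner `[H]/N=[CH:8]\N` is formamidine, and C8 is its central carbon, bearing H8, an imine nitrogen with its own hydrogen, and an amino group. Four bonds change. C6-C5 breaks, and that parts the carbonyl carbon from the carbon with the two methyl groups. C8-H8 breaks, and that parts the hydrogen from the amidine carbon. C6-H8 forms at the carbon parted from C5, and C5-C8 forms at the amidine carbon. In `C[CH2:6]C`, which is propane, C6 now bears the former H8. In `[H]/N=[C:8](\N)[C:5](C)=O`, C8 now bears an acetyl group, with C5 as its carbonyl carbon.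

The two barriers told here count from the separated molecules; in this class two molecules meet at the saddle point; all at B3LYP-D3(BJ)/def2-SVP in the gas phase, the geometries and harmonic frequencies too. To the electronic barrier is added the change in zero-point energy, the energy that a molecule's vibrations keep even at absolute zero. This step's barrier is 71.2 kcal/mol in electronic energy and 69.8 kcal/mol with zero-point energy: a correction of -1.4 kcal/mol. The class is counted over 85 steps: their median correction is -1.5 kcal/mol, and four in five of them fall between -2.5 kcal/mol and -0.6 kcal/mol; the step told here lies inside that range. A margin of 1.0 kcal/mol around the electronic barrier less 1.5 kcal/mol took in at least four in five of these steps: keep it for a further step. Checked on this step itself: 69.7 kcal/mol from the rule, 69.8 kcal/mol from the calculation, a distance of 0.1 kcal/mol, inside the margin.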